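How close do the two carbons of the new bond stand at the transition state of this step, and what does that arrangement cost in energy? The reaction as drawn is `C=C(C)[C@H]1CC=C(C)[C@@]2(O)[C@@H]1[C@H](c1ccccc1Br)O[CH:1]2.COC(=O)[CH:6]=[CH2:8]>>C=C(C)[C@H]1CC=C(C)[C@@]2(O)[C@@H]1[C@H](c1ccccc1Br)O[C@H:1]2[CH2:8][CH:6]C(=O)OC`. In kind, the step is an addition of a carbon radical to an alkene that carries an acceptor group. The substrate carries its unpaired electron on C1, a ring carbon that bears one hydrogen and is bonded to the ring oxygen and to the carbon with the hydroxyl group. That ring has five members and shares a bond with a six-membered carbocycle, which holds a ring alkene and an isopropenyl group. The other carbon bonded to the ring oxygen carries a bromophenyl group. In the methyl acrylate, C6 bears the ester group and C8 is the unsubstituted methylene end. One bond forms, C1-C8. C8-C6 falls to a single bond, and in the product the unpaired electron stands on C6, bonded to the ester carbon. What lengths do these two bonds have at the transition state? The methyl acrylate begins with C8-C6 at 1.33 Å at the reactant end of the path. The transition state has C1-C8 of length 2.28 Å at the saddle and C8-C6 at 1.36 Å in the transition state. The product shows a C1-C8 separation of 1.54 Å in the path's last minimum and C8-C6 at 1.48 Å at the product end of the path. What is the barrier, and where does the step finish? For the energies below, barriers count from the complex of both partners, as gas-phase electronic energy. Energies and coordinates are those of OrbMol v2, which is a neural network potential. The addition of C8 to C1 faces a barrier of 3.7 kcal/mol. The step as a whole has a reaction energy of -24.1 kcal/mol between the path's two minima. The start is one located arrangement of the partners, in one conformer, which need not be the lowest. The potential aims to copy ωB97M-V with def2-TZVPD.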